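Question: which bonds have to be made and broken in the step `C[CH:4]1[N:2](O)[CH2:1][CH2:8]1>>C/[CH:4]=[N:2]\O.[CH2:1]=[CH2:8]`, and what does the barrier of this step come to in two kinds of calculation, set among the other steps of its class? What is called its class here: steps of two public data sets, computed anew, whose bonds form, break and change in order between the same elements and in the same pattern as this one's.

C4-C8 and C1-N2 have to break, and C1-C8 and C4-N2 each rise to a double bond. The drawn structures show no bond that forms between two atoms that are unbonded in the reactant: the atoms of C1-C8 and those of C4-N2 are neighbours from the start. The reactant `C[CH:4]1[CH2:8][CH2:1][N:2]1O` is a saturated ring of four atoms, an azetidine, in which N2 is joined to C1 and to C4, and C8 links C1 to C4. The two bonds that break stand on opposite sides of this ring and share no atom. The two bonds that stay are the other pair of opposite sides. N2 bears a hydroxyl group. C4 bears a methyl group and one hydrogen. C1 and C8 are methylene carbons, and each bears two hydrogens. The methyl carbon and the hydroxyl oxygen stand outside the ring and keep their bonds to C4 and N2. No hydrogen changes its place in this step. One molecule becomes two: the oxime of acetaldehyde, `C/[CH:4]=[N:2]\O`, with its new carbon-nitrogen double bond between the methyl-bearing C4 and the hydroxyl-bearing N2, and ethene, `C=C`, with its new carbon-carbon double bond between two methylene ends. At the saddle point the reacting atoms form a ring of four atoms.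

Both barriers are electronic energies in the gas phase, counted from the minimum at the reactant end of the path, on geometries from B3LYP-D3(BJ)/def2-SVP. Between M06-2X/def2-TZVP and ωB97M-V/def2-TZVP this step's barrier moves by +0.7 kcal/mol: from 80.7 kcal/mol to 81.4 kcal/mol. Eight of ten of the 85 steps of its class computed alike show a move between -0.3 kcal/mol and +1.7 kcal/mol, with a median of +0.6 kcal/mol: this step lies inside that span. The barrier at M06-2X/def2-TZVP with the class's median added came within 1.1 kcal/mol of the barrier at ωB97M-V/def2-TZVP in eight of ten or more of these steps: allow for as much on a next step of the class. For this step too the sum came within the allowance: 81.3 kcal/mol, 0.1 kcal/mol from its barrier at ωB97M-V/def2-TZVP; with nothing added the two barriers lie 0.7 kcal/mol apart; this step is itself among the 85 steps counted.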